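At the reactant end of the path, where every bond still stands as drawn in the two reactants, the reaction reads `CC(C)C[C:8]([C:5](C)=[O:4])=[C:10]=[O:1].FC(F)(F)[CH:3]=[O:6]>>CC(C)C[C:8]1=[C:5](C)[O:4][C@@H:3](C(F)(F)F)[O:6][C:10]1=[O:1]`. In the alpha-oxoketene `C[C:5](=[O:4])[C:8](=[C:10]=[O:1])CC(C)C`, C8 is doubly bonded to C10, and C10 is doubly bonded to O1. C8 also carries an isobutyl group and the acetyl carbon C5, which holds a methyl group and a double bond to O4. In the aldehyde `[O:6]=[CH:3]C(F)(F)F`, C3 carries a hydrogen and the trifluoromethyl group and is doubly bonded to O6.

The product `C[C:5]1=[C:8](CC(C)C)[C:10](=[O:1])[O:6][C@H:3](C(F)(F)F)[O:4]1` holds a six-membered ring. Its ring atoms, in sequence, are C8, C5, O4, C3, O6 and C10. Two bonds form, O4-C3 and C10-O6. C5-C8 rises to a double bond, while O4-C5, C8-C10 and C3-O6 each drop to a single bond. The methyl group stays on C5, the isobutyl group on C8 and the trifluoromethyl group on C3. In the drawn product, C3 is a stereocentre bonded to O4 and O6, and C10 is a carbonyl carbon joined to C8 and O6.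

The step drawn here, read from left to right, is a [4+2] cycloaddition of an alpha-oxoketene with a carbonyl compound to a 1,3-dioxin-4-one.

Bond orders are Wiberg bond orders in the IAO basis and charges are IAO charges. The level is B3LYP-D3(BJ)/def2-SVP in the gas phase and the energies are given in electronic energy, unless something else is named; a barrier is counted from the complex of the two partners.

The two atom pairs to look at along the path are O4 with C3 and C10 with O6. At 25% of the stretch of the path in which the bonds change the electronic energy at B3LYP-D3(BJ)/def2-SVP in the gas phase is 8.5 kcal/mol above the complex of the two partners, with O4-C3 at 2.10 Å (bond order 0.20), C10-O6 at 2.27 Å (0.09).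

Where does the transition state lie? The transition state comes at 42% of the stretch of the path in which the bonds change. How high does it stand? The calculation gives a barrier of 9.7 kcal/mol in electronic energy above the complex of the two partners at B3LYP-D3(BJ)/def2-SVP in the gas phase, and beside it stands a barrier of 11.8 kcal/mol in electronic energy above the complex of the two partners at ωB97M-V/def2-TZVP//B3LYP-D3(BJ)/def2-SVP in the gas phase. How far have the bond changes come at this saddle point? Judged by how far the bond changes have come, the transition state is early. Along the path the bonds change in one stage.

The same atom pairs, O4 with C3 and C10 with O6, come next. At 50% of the stretch of the path in which the bonds change the electronic energy at B3LYP-D3(BJ)/def2-SVP in the gas phase is 9.0 kcal/mol above the complex of the two partners, with O4-C3 at 1.83 Å (bond order 0.45), C10-O6 at 1.96 Å (0.31).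

The point at 50% of that stretch is not the path's end: its energy stands 36.1 kcal/mol above the minimum at the product end of the path. The step comes out with a reaction energy of -27.1 kcal/mol in electronic energy between the minima at the two ends of the path at B3LYP-D3(BJ)/def2-SVP in the gas phase.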